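A: The forecaster saw the structures, the bonds that change, the level, the medium and the question put to it. It saw no number of the calculation. The step as drawn is `CC[n:4]1[n:2][c:7](-c2cccc(OC)c2)[o:9][c:5]1=O>>CC[N-:4][N+:2]#[C:7]c1cccc(OC)c1.O=[C:5]=[O:9]`.

B: What can anyone read off that drawing?

A: A five-membered ring runs through N4, N2, C7, O9 and C5, and a bond from C5 closes it back to N4. N4 carries the ethyl group, C7 carries the methoxy-substituted phenyl ring, and C5 carries the carbonyl oxygen.

B: And what has to go?

A: C7-O9 breaks and N4-C5 breaks. C5 leaves with O9 and the carbonyl oxygen, while N4, N2 and C7 stay behind as one open chain. The products are `CC[N-][N+]#Cc1cccc(OC)c1` and `O=C=O`.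

A: The step drawn here, read from left to right, is a loss of carbon dioxide from a 1,3,4-oxadiazol-2(3H)-one to a nitrile imine.

B: What did the forecaster make of the cost?

A: The forecaster judged that the ring would be traded for a high-energy dipole and a very stable small molecule. It expected a clearly endothermic net reaction on the electronic surface, since it thought of the dipole as a reactive intermediate. The forecaster reasoned that the aryl group on C7 would stabilize the incipient dipole by conjugation, and it thought the ethyl group on N4 would make that terminal nitrogen a reasonable anionic center. Both effects should lower the cost somewhat.

B: Where did that leave the transition state?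

A: The forecaster expected it late, toward the product side, with the ring already substantially opened. It guessed one figure for the barrier as well.

B: And the two breaking bonds?

A: The forecaster pictured C7-O9 as an ordinary ether-type single bond on a carbon gaining triple-bond character to N2. It expected that bond to be the more advanced one and strongly stretched at the transition state. The forecaster reasoned that N4-C5 would keep amide character from the carbonyl, and it argued that residual conjugation of the nitrogen lone pair would restrain the bond. That bond should lag and be moderately elongated.

B: Now the calculation. How are its energies counted?

A: Unless something else is named, an energy here is an electronic energy at ωB97X-D/def2-SVP on geometries from B3LYP-D3(BJ)/def2-SVP in the gas phase, and a barrier is counted from the minimum at the reactant end of the path. For the whole step it gives a reaction energy of 51.1 kcal/mol in electronic energy between the minima at the two ends of the path at ωB97X-D/def2-SVP//B3LYP-D3(BJ)/def2-SVP in the gas phase.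

B: And the climb to the transition state?

A: With the saddle point and the minima on both sides kept as optimised at B3LYP-D3(BJ)/def2-SVP, the barrier in electronic energy above the minimum at the reactant end of the path in the gas phase comes to 54.2 kcal/mol at B3LYP-D3(BJ)/def2-SVP, 54.6 kcal/mol at B3LYP-D3(BJ)/6-31G(d), 60.4 kcal/mol at PBE0-D3(BJ)/def2-SVP, 58.7 kcal/mol at PBE0-D3(BJ)/def2-TZVP and 61.4 kcal/mol at ωB97X-D/def2-SVP. The blind forecast of 38.0 kcal/mol for the barrier in electronic energy above the minimum at the reactant end of the path at ωB97X-D/def2-SVP//B3LYP-D3(BJ)/def2-SVP in the gas phase came out 23.4 kcal/mol too low.

B: Is that structure a proper saddle point, and what moves in it?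

A: The optimised structure has a single imaginary frequency of 198i cm-1. Of the stretching of the two breaking bonds in the imaginary mode, C7-O9 makes up 75%.

B: Take the lengths one at a time.

A: The ring starts with C7-O9 at 1.36 Å at the reactant end of the path and N4-C5 at 1.37 Å. Next comes C7-O9 at 2.48 Å at the transition state. The forecast of 2.10 Å for C7-O9 came out 0.38 Å too short.

B: The other bond?

A: The computed structure has N4-C5 at 1.66 Å. The forecast of 1.80 Å for N4-C5 came out 0.14 Å too long, which counts as a hit.

B: How far have the bonds come in electronic terms?

A: By bond order is meant the Wiberg bond order in the IAO basis, by charge the IAO charge, at B3LYP-D3(BJ)/def2-SVP. The two breaking bonds show a C7-O9 bond order of 0.11 at the transition state and an N4-C5 bond order of 0.63. Around them the atoms of the ring show a C7-N2 bond order of 2.22, an N2-N4 bond order of 1.25 and a C5-O9 bond order of 1.58. O9 carries -0.31 e on O9 at the reactant end of the path and -0.53 e on O9 at the transition state.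

B: And the course of the path?

A: Along the path the bonds change in one stage. Along the path C7-O9 changes before N4-C5. C7-O9 stands at 90% of its change in bond order at the transition state. N4-C5 stands at 46% of its change in bond order. The two breaking bonds have made 68% of their change in bond order on average. The blind forecast that the transition state would be late holds: the transition state is late. With the geometries unchanged, a better level, ωB97M-V/def2-TZVP, gives this step a barrier of 60.1 kcal/mol and a reaction energy of +48.9 kcal/mol.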